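`[H]/[N:2]=[C:9](\OC=O)[CH:8]=O`

A: Two bonds carry the change. N2-C8 forms and C9-C8 breaks. The reactant is `[H]/[N:2]=[C:9](\OC=O)[CH:8]=O`, the product `O=C[O+]=[C-:9][NH:2][CH:8]=O`.

B: Let me read the connectivity. C9 bears the imine nitrogen N2, the formyloxy group and the formyl carbon C8. In the product C8 stands on N2, and the drawn structure puts a negative formal charge on C9 and a positive one on the oxygen next to it.

A: Yes. The formyl group moves from C9 to its neighbour N2. N2, C9 and C8 are the three reacting atoms, so the transition state holds a ring of three atoms. N2-C9 is drawn double in the reactant and drops to a single bond in the product, while the bond from C9 to the oxygen next to it rises from single to double.

B: Then my questions. Where on the path does the transition state lie? Which of the two bonds has come further there? How high is the barrier? And does the path run through anything in between?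

A: Conventions come next, then the walk along the path. For the bonds, bond orders are Wiberg bond orders in the IAO basis. For the energies, energies are given in electronic energy at B3LYP-D3(BJ)/def2-SVP in the gas phase, unless something else is named, and a barrier is counted from the minimum at the reactant end of the path.

B: Start at the reactant end. How far is C8 from N2 there, and what does its link to C9 look like?

A: The calculation gives this picture of the triangle: 1% into the stretch of the path in which the bonds change, the electronic energy at B3LYP-D3(BJ)/def2-SVP in the gas phase stands at 21.1 kcal/mol above the minimum at the reactant end of the path; N2-C8 is 2.17 Å long (bond order 0.07), C9-C8 is 1.55 Å long (0.90).

B: Now to the top. Where is it?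

A: According to the calculation, the transition state comes at 41% of the stretch of the path in which the bonds change. Measured on the bonds themselves, judged by how far the bond changes have come, the transition state is central.

B: And the two bonds at that point?

A: The calculation finds that at the transition state, C9-C8 is less advanced than N2-C8. Their midpoints are given as well: N2-C8 is half changed at 38% of the stretch of the path in which the bonds change, and C9-C8 is half changed at 46% of that stretch.

B: Is there a resting place anywhere on the way?

A: In the calculation, the path runs in one stage.

B: Then the height.

A: The calculation yields a 54.4 kcal/mol barrier in electronic energy above the minimum at the reactant end of the path at B3LYP-D3(BJ)/def2-SVP in the gas phase. On the same geometries the second method yields a 54.5 kcal/mol barrier in electronic energy above the minimum at the reactant end of the path at ωB97M-V/def2-TZVP//B3LYP-D3(BJ)/def2-SVP in the gas phase.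

B: One look beyond the top, then. What I want to see is the old link from C8 to C9 and the new one from C8 to N2, on the product side.

A: On that side the calculation shows the formyl carbon in its new place: 75% into the stretch of the path in which the bonds change, the electronic energy at B3LYP-D3(BJ)/def2-SVP in the gas phase stands at 42.3 kcal/mol above the minimum at the reactant end of the path; N2-C8 is 1.46 Å long (bond order 0.93), C9-C8 is 2.12 Å long (0.12).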